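Start with what the forecaster had on the desk: the drawn structures, the bonds that change, the level of theory, the medium and the question. It had no number from the calculation, so every figure it named came from reasoning alone. Here is the reaction as it saw it: `C[C:3](=[O:7])[O:4][CH2:8][CH2:2]C1CC1>>C[C:3]([OH:7])=[O:4].C1CC1[CH:2]=[CH2:8]`

As drawn, from left to right, this step is an ester pyrolysis (syn elimination of an acid from a carboxylic or carbonic ester).

Read the drawing with me. On the left you have an ester. C3 carries the methyl group, the carbonyl oxygen O7 and the ester oxygen O4. O4 is joined to the methylene carbon C8, C8 is joined to C2, and C2 carries H2 and the cyclopropyl group. What has to change? H2-C2 breaks, H2-O7 forms and C8-O4 breaks. C2-C8 rises to a double bond. O4-C3 rises to a double bond, and C3-O7 drops to a single bond. On the right you find an acid and an alkene that still carries the cyclopropyl group. The reacting atoms H2, C2, C8, O4, C3 and O7 form a ring of six atoms at the transition state.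

How would someone with only this drawing judge the barrier? The forecaster reasoned that two bonds would break while only one formed. It thought that a cyclic arrangement would avoid charge separation. The forecaster expected the cyclopropyl group to help the developing double bond at C2 and to lower the barrier slightly. It concluded that the barrier should sit somewhat under that of an unsubstituted ester.

What about the lengths? The forecaster pictured C8-O4 as strongly stretched at the transition state. It expected H2-C2 to be stretched as well, with H2-O7 still forming.

And the look of the transition state? The forecaster judged that both breaking bonds would be advanced and that the new bonds would still be incomplete. It concluded that the transition state should be central.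

Now open the calculation. Unless something else is named, an energy here is an electronic energy at ωB97M-V/def2-TZVP on geometries from B3LYP-D3(BJ)/def2-SVP in the gas phase, and a barrier is counted from the reactant at its lowest located minimum.

How high is the saddle point, then? The climb comes out as a barrier of 53.9 kcal/mol in electronic energy above the reactant at its lowest located minimum at ωB97M-V/def2-TZVP//B3LYP-D3(BJ)/def2-SVP in the gas phase. The blind forecast of 47.0 kcal/mol for the barrier in electronic energy above the reactant at its lowest located minimum at ωB97M-V/def2-TZVP//B3LYP-D3(BJ)/def2-SVP in the gas phase was 6.9 kcal/mol too low.

And the whole step, from one side of the arrow to the other? Here you have a reaction energy of 16.7 kcal/mol in electronic energy between the separate, relaxed molecules of the two sides at ωB97M-V/def2-TZVP//B3LYP-D3(BJ)/def2-SVP in the gas phase.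

Turn now to the geometry, beginning with the carbon-oxygen bond that breaks. You start from C8-O4 measuring 1.44 Å at the reactant end of the path and arrive at C8-O4 measuring 1.98 Å at the transition state. The forecast of 2.05 Å for C8-O4 was 0.07 Å too long, which counts as a hit.

Next comes the bond that gives up the hydrogen. You start here from H2-C2 measuring 1.10 Å at the reactant end of the path and arrive at H2-C2 measuring 1.32 Å at the transition state. The forecast of 1.36 Å for H2-C2 was 0.04 Å too long, which counts as a hit.

And the hydrogen's new partner? The optimised structure has H2-O7 measuring 1.30 Å, and the path ends with H2-O7 measuring 0.98 Å at the product end of the path.

How far has each bond come? For that question, charges are IAO charges and bond orders are Wiberg bond orders in the IAO basis, at B3LYP-D3(BJ)/def2-SVP. The saddle point carries a bond order of 0.37 for H2-O7 at the transition state, a bond order of 0.45 for H2-C2 and a bond order of 0.38 for C8-O4. The three remaining bonds of the ring stand at a bond order of 1.36 for C2-C8, a bond order of 1.46 for O4-C3 and a bond order of 1.42 for C3-O7.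

Put those orders on a scale from one end of the path to the other. H2-O7 has made 46% of its change in bond order. H2-C2 has made 53% of its change in bond order. C8-O4 has made 58% of its change in bond order. C8-O4 and H2-C2 are about equally far along at the transition state. On average the three forming and breaking bonds stand at 53% of their change in bond order at the transition state. Along the path the bonds change in one stage.

On the look of the saddle point, the blind forecast that the transition state would be central holds: the transition state is central.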